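Begin at the reactant end of the path, with every bond still as drawn on the left: `Fc1cc(F)cc(/[CH:2]=[O+:7]/[BH3-:6])c1>>Fc1cc(F)cc([CH2:2][O:7][BH2:6])c1`. As drawn, from left to right, this step is a hydride shift from boron to carbon in the Lewis adduct of a borane and a carbonyl compound.

What is the molecule at this end? It is a single species, `[BH3-:6]/[O+:7]=[CH:2]/c1cc(F)cc(F)c1`, in which an aldehyde and a borane are joined through oxygen. Boron, B6, bears three hydrogens, H6 among them, and a formal negative charge. Its fourth bond goes to O7. O7 bears a formal positive charge and is joined by a double bond to C2.

What sits on the reacting atoms and next to them? C2 carries one hydrogen of its own and a benzene ring. That ring has two fluorine atoms, each meta to the ring carbon that bears C2, and hydrogens at the ortho and para positions. O7 carries nothing beyond C2 and B6. B6 keeps two hydrogens that take no part in the change of bonds.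

Which bonds change as drawn? H6 moves from boron to carbon. The new bond H6-C2 forms and B6-H6 breaks, so one bond forms and one breaks. C2-O7 drops to a single bond. B6-O7 stands as a single bond in both drawings.

What stands at the right end? The product is `[BH2:6][O:7][CH2:2]c1cc(F)cc(F)c1`, an isomer of the species on the left. C2 now has four single bonds: to the former H6, to its own hydrogen, to the benzene ring and to O7. It has become a methylene carbon between the ring and oxygen. O7 is bonded to C2 and B6 by single bonds and bears no formal charge. B6 has three bonds, to O7 and to its two remaining hydrogens, and it bears no formal charge either.

What stays untouched between the two ends? The benzene ring and both fluorine atoms appear unchanged on the right, and the chain of atoms C2, O7 and B6 stays connected in that order.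

How far a bond has come means the share that it has made of its change in Wiberg bond order between the path's two ends; energies are electronic, at B3LYP-D3(BJ)/def2-SVP, in the gas phase, counted from the minimum at the reactant end of the path. The step has a barrier of 15.5 kcal/mol and a reaction energy of -33.7 kcal/mol. The saddle point has H6-C2 at 2.02 Å (bond order 0.08) and B6-H6 at 1.25 Å (bond order 0.84). There the two forming and breaking bonds have come 12% of their way on the mean; in its class, 85 steps computed alike, the median is 10% and eight of ten lie between 4% and 14%: this step lies inside that span. These steps split at their median reaction energy, -37.5 kcal/mol: the more downhill half has its saddle points at a median of 12%, the other half at 10%: 2 points apart, the more downhill half the further along, but step by step the tie is weak (a correlation of -0.16 between reaction energy and progress; short of -0.50): in this class the two halves do not part clearly; this step is of the less downhill half. From class to class: of the 116 classes computed alike, the third whose median reaction energies are the most downhill (-107.7 kcal/mol to -31.9 kcal/mol) has its classes' saddle points at a median of 27%, the middle third 40%, the third at the uphill end (-6.0 kcal/mol to +37.8 kcal/mol) 51%; this step's class, at -37.5 kcal/mol, is of the first third; for related steps textbooks know this direction, the more downhill the earlier the saddle point, as the Hammond postulate; inside this step's own class, as said, the halves do not show it. Eight of ten or more of the steps of this step's class keep within 6 points of its median; allow for as much on a next step of the class.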